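Look at the board and start with the partner that both reactions share, `[CH:5]#[N+:7][CH2-:1]`. Its methylene end is C1, with a formal negative charge, and N7 in the middle carries a formal positive charge. C5 at the other end bears one hydrogen and is triple-bonded to N7.

What does it meet? In one reaction it meets a cyclohexene, `COC[C:6]1=[CH:4]CCCC1`, with its ring double bond between C6 and C4 and a methoxymethyl group on C6. In the other it meets the same ring, `FC(F)(F)[C:6]1=[CH:4]CCCC1`, with a trifluoromethyl group on C6. C4 carries one hydrogen in both.

Where does the change sit, then? It sits directly on a reacting atom, C6, and one atom away from C4. Here is the methoxymethyl case as drawn: `[CH:5]#[N+:7][CH2-:1].COC[C:6]1=[CH:4]CCCC1>>COC[C@:6]12CCCC[C@H:4]1[CH2:1][N:7]=[CH:5]2`. You can see that C5-C6 forms and that C1-C4 forms, and C6 ends up quaternary.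

What would you expect from the structures alone? The forecaster reasoned that a nitrile ylide would respond most strongly to an alkene with a low empty orbital. It reasoned that the trifluoromethyl group would pull electron density out of the double bond and lower that orbital markedly. The methoxymethyl group was thought to act essentially as an alkyl group with a weak inductive pull from its oxygen. The forecaster concluded that the trifluoromethyl member would have the clearly lower barrier, by a margin typical of a strongly withdrawing group on an alkene facing a nucleophilic dipole.

For the calculation, unless something else is named, barriers are counted from the separated molecules and given in electronic energy, in the gas phase, at ωB97M-V/def2-TZVP//B3LYP-D3(BJ)/def2-SVP. The blind forecast that the trifluoromethyl member would have the lower barrier holds: the barrier in electronic energy above the separated molecules at ωB97M-V/def2-TZVP//B3LYP-D3(BJ)/def2-SVP in the gas phase for the trifluoromethyl member, 8.6 kcal/mol, is lower than that for the methoxymethyl member, 12.0 kcal/mol. As for the size of the gap, the blind forecast of 4.0 kcal/mol for the gap by which the trifluoromethyl member would lie below the other, both barriers taken in electronic energy above the separated molecules at ωB97M-V/def2-TZVP//B3LYP-D3(BJ)/def2-SVP in the gas phase, came out 0.6 kcal/mol too large, which counts as a hit. Going from one member to the other, the barrier in electronic energy above the separated molecules at ωB97M-V/def2-TZVP//B3LYP-D3(BJ)/def2-SVP in the gas phase of the methoxymethyl member lies 3.4 kcal/mol above that of the trifluoromethyl member.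

Now you can turn to the transition states. Which bond should you ask about? Begin with the one that reaches the carbon bearing the group, and hold it beside its partner bond. The calculation finds that C5-C6 at the transition state of the trifluoromethyl member, 2.36 Å, is shorter than C1-C4, 2.45 Å. For the other member, C1-C4 at the transition state of the methoxymethyl member, 2.45 Å, is longer than C5-C6, 2.34 Å.

How far has each bond come? By bond order is meant the Wiberg bond order in the IAO basis, at B3LYP-D3(BJ)/def2-SVP. In these terms, at the transition state of the trifluoromethyl member, C1-C4 and C5-C6 are about equally far along, and C1-C4 and C5-C6 are about equally far along at the transition state of the methoxymethyl member. Across the pair, the two members are about the same in the C5-C6 distance, the C1-C4 distance, the mean share of their change in bond order that the two forming bonds have made and the synchronicity, all at the transition state.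

Where on the path do these saddle points stand? The transition state is early in both members.

And where does the step end? The reaction energy in electronic energy between the separate, relaxed molecules of the two sides at ωB97M-V/def2-TZVP//B3LYP-D3(BJ)/def2-SVP in the gas phase for the trifluoromethyl member, -73.8 kcal/mol, and that for the methoxymethyl member, -72.8 kcal/mol, are about the same.

One last comparison is for you to weigh against the gap you have already seen: the barrier in electronic energy above the separated molecules at B3LYP-D3(BJ)/def2-SVP in the gas phase for the methoxymethyl member, 9.0 kcal/mol, is higher than that for the trifluoromethyl member, 5.6 kcal/mol.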